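In the step `C[c:7]1[c:5](O)o[cH:4][c:2]1N>>C[C:7]1=[C:2](N)[CH:4]2O[C:5]21O`, a hydroxyl group sits on C5, a methyl group on C7 and an amino group on C2, while C4, next to C2, carries one hydrogen. The class of this step gathers steps that start from one molecule, drawn from a public data set and recomputed at one level, in each of which, as here, a carbon-carbon bond forms, an aromatic carbon-carbon bond becomes a double bond, two aromatic carbon-carbon bonds become single bonds and two aromatic carbon-oxygen bonds become single bonds. The sorting looks at the changing bonds and at which of them share an atom, at nothing beyond in the molecule; the members hold up to 10 non-hydrogen atoms. The reactant is a single five-membered ring of four carbons and one oxygen, and the product is an isomer of it. The ring oxygen is bonded to C5 and to C4, two carbons that share no bond as drawn. On the other side of the ring, C7 and C2 link C5 to C4. In the alternating form of the drawing, the double bonds of the reactant lie at C5-C7 and C2-C4, with a single bond at C2-C7. The C5-C4 bond forms between the two carbons flanking the oxygen. C5-C7 drops to a single bond, C2-C4 drops to a single bond, and C2-C7 rises to a double bond. The product has two rings fused at the new C5-C4 bond: a three-membered ring of C5, C4 and the oxygen, and a four-membered ring of C5, C7, C2 and C4. At the fusion, C5 bears the hydroxyl group and C4 a hydrogen, and the new double bond carries the amino group on C2 and the methyl group on C7. The two barriers are taken from the minimum at the reactant end of the path; one level serves throughout, B3LYP-D3(BJ)/def2-SVP in the gas phase, for geometries and harmonic frequencies too; in this class one molecule passes through the saddle point. Vibrations keep half a quantum each even at absolute zero: the zero-point energy; its change on the way to the saddle point goes into the barrier. The electronic barrier of this step, 80.6 kcal/mol, becomes 78.5 kcal/mol with zero-point energy: the correction amounts to -2.1 kcal/mol. -2.8 kcal/mol is the median correction over 57 of the class's steps, and -3.2 kcal/mol to -2.1 kcal/mol holds four in five of them; the step told here lies at the upper end of that range. An estimate for a further step of the class: its electronic barrier with 2.8 kcal/mol taken off, give or take 0.7 kcal/mol; at least four counted steps in five bear that out. What the median correction gives here, 77.8 kcal/mol, misses the computed 78.5 kcal/mol by 0.7 kcal/mol: inside the margin.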